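The furan `CC(=O)N[c:2]1[cH:8][cH:6][cH:1]o1` carries an acetamido group on C2, one of the two ring carbons next to the ring oxygen. The other, C1, bears only hydrogen, and C8 and C6 lie between them. The partner `C[N:4]=[O:7]` has a methyl group on N4, which is doubly bonded to O7. In `CC(=O)N[c:2]1o[cH:1][cH:6][cH:8]1.C[N:4]=[O:7]>>CC(=O)N[C@@:2]12O[C@@H:1]([CH:6]=[CH:8]1)[O:7][N:4]2C` two bonds form, C2-N4 and C1-O7. The reacting atoms make up a ring of six atoms at the exo transition state, and the product `CC(=O)N[C@@:2]12[CH:8]=[CH:6][C@@H:1]([O:7][N:4]1C)O2` keeps the furan oxygen as a bridge between C1 and C2.

The forecaster reasoned that the nitroso pi bond is weak and polarised, so that the saddle point would be reached with little distortion. The forecaster thought that the acetamido group feeds electron density into the diene, and it expected this to bring the barrier down further. Against that, the furan was expected to give up its cyclic stabilisation, which should push the barrier up and take away from the energy released. The forecaster judged that two new sigma bonds gained for two pi bonds, one of them weak, would still leave the product below the reactants.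

A barrier has a meaning only once its convention is fixed: barriers are counted from the separated molecules; unless something else is named they are given in electronic energy, in the gas phase, at ωB97M-V/def2-TZVP//B3LYP-D3(BJ)/def2-SVP. For this saddle point the calculation finds a barrier of 21.9 kcal/mol in electronic energy above the separated molecules at ωB97M-V/def2-TZVP//B3LYP-D3(BJ)/def2-SVP in the gas phase. On the height of the climb, the blind forecast of 11.0 kcal/mol for the barrier in electronic energy above the separated molecules at ωB97M-V/def2-TZVP//B3LYP-D3(BJ)/def2-SVP in the gas phase lies 10.9 kcal/mol under the calculated value. The product side comes with a reaction energy in electronic energy between the separate, relaxed molecules of the two sides at ωB97M-V/def2-TZVP//B3LYP-D3(BJ)/def2-SVP in the gas phase that comes to -8.8 kcal/mol. The blind forecast of -13.0 kcal/mol for the reaction energy in electronic energy between the separate, relaxed molecules of the two sides at ωB97M-V/def2-TZVP//B3LYP-D3(BJ)/def2-SVP in the gas phase lies 4.2 kcal/mol under the calculated value.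

The starting point of the count is the next thing to vary. The two partners form a complex on the way to the saddle point, and from that minimum the same saddle point has a barrier of 24.9 kcal/mol in electronic energy above the complex of the two partners at ωB97M-V/def2-TZVP//B3LYP-D3(BJ)/def2-SVP in the gas phase. At the level of the geometries, counted from the complex of the two partners the barrier in electronic energy at B3LYP-D3(BJ)/def2-SVP in the gas phase is 6.0 kcal/mol higher than counted from the separated molecules. One caution: in a basis of this size each partner borrows the other's basis functions once the two are close, which lowers the complex and the transition state by a few kcal/mol against the separated molecules (basis-set superposition).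

The level of theory is varied next, with the geometries kept. Side by side, on the geometries optimised at B3LYP-D3(BJ)/def2-SVP, the saddle point's and those of the minima on both sides, the barrier in electronic energy above the separated molecules in the gas phase comes to 17.8 kcal/mol at B3LYP-D3(BJ)/def2-SVP, 21.4 kcal/mol at M06-2X/6-311+G(d,p), 18.6 kcal/mol at PBE0-D3(BJ)/def2-TZVP, 22.5 kcal/mol at ωB97X-D/6-311+G(d,p) and 21.9 kcal/mol at ωB97M-V/def2-TZVP. As shifts against the geometry's own level, set against B3LYP-D3(BJ)/def2-SVP, PBE0-D3(BJ)/def2-TZVP//B3LYP-D3(BJ)/def2-SVP moves the barrier, counted from the separated molecules, by 0.8 kcal/mol, which counts as about the same, both in electronic energy in the gas phase. For the second functional, set against B3LYP-D3(BJ)/def2-SVP, M06-2X/6-311+G(d,p)//B3LYP-D3(BJ)/def2-SVP raises the barrier, counted from the separated molecules, by 3.6 kcal/mol, both in electronic energy in the gas phase. Finally, set against B3LYP-D3(BJ)/def2-SVP, ωB97X-D/6-311+G(d,p)//B3LYP-D3(BJ)/def2-SVP raises the barrier, counted from the separated molecules, by 4.7 kcal/mol, both in electronic energy in the gas phase.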